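The question is which bonds change in the step `[H]/N=C(/C)[C:6](=O)[C:4](=[O:9])[NH:8]C>>[O+:9]#[C-:4].[H]/N=C(/C)[C:6](=O)[NH:8]C`, and how high its barrier stands. The reactant is one open-chain molecule, and two carbonyl carbons, C6 and C4, stand side by side in it. C6 is a ketone carbon: beside its oxygen it bears an imine carbon, which in turn carries a methyl group and a nitrogen with one hydrogen. C4, O9 and N8 make up an amide group, and N8 bears a hydrogen and a methyl group. A carbon-nitrogen bond forms, a carbon-carbon bond breaks, a carbon-nitrogen bond breaks and a carbon-oxygen double bond becomes a triple bond: this step and the other members of its class, steps that start from one molecule, taken from a public data set and computed anew, share this pattern of bonds. The sorting looks at the changing bonds and at which of them share an atom, at nothing beyond in the molecule; the members hold up to 10 non-hydrogen atoms. In this step N8-C6 forms, C6-C4 breaks and N8-C4 breaks, while C4-O9 rises to a triple bond. At the saddle point three of the four labelled atoms form a ring, and the other labelled atom lies outside it. One molecule gives two. C4 and O9 leave as carbon monoxide, `[C-:4]#[O+:9]`, drawn with a formal positive charge on O9 and a formal negative charge on C4. In the other product, `[H]/N=C(/C)[C:6](=O)[NH:8]C`, the new bond joins N8 to C6, and C6 now bears its oxygen, the imine carbon and N8 as the carbonyl carbon of an amide group. In this class one molecule passes through the saddle point; its barriers here are measured from the minimum at the reactant end of the path, at B3LYP-D3(BJ)/def2-SVP, gas phase, on that level's own geometries and harmonic frequencies. To the electronic barrier is added the change in zero-point energy, the energy that a molecule's vibrations keep even at absolute zero. The electronic barrier of this step, 68.8 kcal/mol, becomes 65.8 kcal/mol with zero-point energy: the correction amounts to -3.0 kcal/mol. 61 steps of the class are counted: their median correction is -3.0 kcal/mol, and four of five run from -3.6 kcal/mol to -2.3 kcal/mol; this step's correction lies inside that range. The rule to carry over: electronic barrier less 3.0 kcal/mol gives the barrier with zero-point energy, within 0.7 kcal/mol for at least four in five counted steps. Here: 68.8 kcal/mol less 3.0 kcal/mol leaves 65.8 kcal/mol, against 65.8 kcal/mol computed: 0.0 kcal/mol apart, inside the margin.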